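The bonds to make and break stand in `C[O:9][C:7][CH2:8]c1ccccc1Cl>>C[O:9]/[CH:7]=[CH:8]/c1ccccc1Cl`: H8-C7 forms and H8-C8 breaks. The step drawn here, read from left to right, is a 1,2-shift of hydrogen in a singlet carbene. The reactant is a neutral molecule whose reacting centre is C7, a divalent carbon drawn with two single bonds and bearing no hydrogen. One of these bonds goes to O9, the other to C8. O9 carries a methyl group, so C7 is a carbene carbon with a methoxy substituent. C8 is a methylene carbon with four neighbours: C7, H8, another hydrogen and an aromatic ring. That ring is a six-membered benzene ring joined to C8 through one ring carbon, and the chlorine stands on the ring carbon next to this point of attachment, in the ortho position. H8 is one of the two hydrogens on C8, and C8 is directly bonded to C7, so the atom that changes partners starts on the neighbour of the carbene carbon. The chlorine, the ring carbons and the methyl group lie outside the named atoms, and their bonds are drawn alike in both structures. C7 is bonded to O9 on both sides of the arrow. In the product, H8-C7 is the new bond and C8-C7 rises to a double bond. C7 now bears O9, the former H8 and C8, while C8 bears the aromatic ring and its remaining hydrogen. The double bond is drawn with O9 and the ring on opposite sides, a trans arrangement, and the product is an enol ether. Both barriers count from the reactant at its lowest located minimum, at B3LYP-D3(BJ)/def2-SVP in the gas phase, with geometries and harmonic frequencies of that level; in this class one molecule passes through the saddle point. Zero-point energy is what a molecule's vibrations keep at absolute zero; a barrier takes in its change from starting point to saddle point. In electronic energy 19.4 kcal/mol, with zero-point energy 17.5 kcal/mol: this reaction's correction comes to -1.9 kcal/mol. Over 117 counted reactions of the class: a median of -2.0 kcal/mol, -2.6 kcal/mol to -1.6 kcal/mol for four in five. Taking 2.0 kcal/mol off the electronic barrier of each of these reactions gave the one with zero-point energy to within 0.6 kcal/mol in at least four cases in five: the margin to keep. Here: 17.4 kcal/mol with the median correction, 17.5 kcal/mol by the calculation: 0.1 kcal/mol apart, inside the margin.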